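You asked: in `CC(C)(C)[C@@H:3]1[O:1][C:9](=O)[C:2]1(C)C>>CC(C)(C)[CH:3]=[O:1].C[C:2](C)=[C:9]=O`, which number is "the barrier"?

Let us begin with the drawing. The reactant holds a four-membered ring. The ring carbon C3 bears a tert-butyl group and one hydrogen, C2 bears two methyl groups, and C9 is the carbonyl carbon, joined to the ring oxygen O1. Reading across the arrow, C2-C3 and O1-C9 break, C3-O1 rises to a double bond, and C2-C9 rises to a double bond.

The step drawn here, read from left to right, is a [2+2] cycloreversion of a beta-lactone to a ketene and a carbonyl compound.

Before any calculation, what would one think from these structures alone? The forecaster reasoned that the two methyl groups on C2 should ease the opening of the ring. It thought that the tert-butyl group on C3 would help as well. It expected the new carbonyl bond to repay part of the cost of losing two sigma bonds and making a ketene. The forecaster concluded that the barrier should stay beneath simple bond homolysis. It reasoned that the step as a whole would cost energy, and that opening the small ring would bring that cost down.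

Now we need a convention for the numbers: barriers are counted from the reactant at its lowest located minimum; unless something else is named they are given in electronic energy, in the gas phase, at ωB97M-V/def2-TZVP//B3LYP-D3(BJ)/def2-SVP. On that footing, the calculation finds a 59.7 kcal/mol barrier in electronic energy above the reactant at its lowest located minimum at ωB97M-V/def2-TZVP//B3LYP-D3(BJ)/def2-SVP in the gas phase. As for the height, the blind forecast of 44.0 kcal/mol for the barrier in electronic energy above the reactant at its lowest located minimum at ωB97M-V/def2-TZVP//B3LYP-D3(BJ)/def2-SVP in the gas phase came out 15.7 kcal/mol too low.

The same saddle point carries other numbers too, so let us climb through the kinds of energy one at a time. Next comes a 56.4 kcal/mol barrier in electronic energy with zero-point energy above the reactant at its lowest located minimum at ωB97M-V/def2-TZVP//B3LYP-D3(BJ)/def2-SVP in the gas phase. After that stands a 56.7 kcal/mol barrier in enthalpy above the reactant at its lowest located minimum at ωB97M-V/def2-TZVP//B3LYP-D3(BJ)/def2-SVP in the gas phase.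

The free energy of activation is the difference in Gibbs free energy between the transition state and the reactant. Here the calculation arrives at a 56.0 kcal/mol barrier in free energy (harmonic, 1 atm) above the reactant at its lowest located minimum at ωB97M-V/def2-TZVP//B3LYP-D3(BJ)/def2-SVP in the gas phase. Changing the standard state gives a 56.0 kcal/mol barrier in free energy (harmonic, 1 M) above the reactant at its lowest located minimum at ωB97M-V/def2-TZVP//B3LYP-D3(BJ)/def2-SVP in the gas phase. Treating the low modes differently gives a 56.0 kcal/mol barrier in free energy (low modes after Grimme, 1 atm) above the reactant at its lowest located minimum at ωB97M-V/def2-TZVP//B3LYP-D3(BJ)/def2-SVP in the gas phase. With both changes in place, we reach a 56.0 kcal/mol barrier in free energy (low modes after Grimme, 1 M) above the reactant at its lowest located minimum at ωB97M-V/def2-TZVP//B3LYP-D3(BJ)/def2-SVP in the gas phase.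

You may also ask where the count begins. One more starting point remains, and it gives a 59.7 kcal/mol barrier in electronic energy above the minimum at the reactant end of the path at ωB97M-V/def2-TZVP//B3LYP-D3(BJ)/def2-SVP in the gas phase.

Finally, let us look at where the step leads: an aldehyde, `CC(C)(C)C=O`, and a ketene, `CC(C)=C=O`. The first figure for this is a reaction energy in electronic energy between the minima at the two ends of the path at B3LYP-D3(BJ)/def2-SVP in the gas phase that comes to 25.0 kcal/mol. Its counterpart is a reaction energy in electronic energy between the minima at the two ends of the path at ωB97M-V/def2-TZVP//B3LYP-D3(BJ)/def2-SVP in the gas phase that comes to 28.8 kcal/mol. The third figure is a reaction energy in electronic energy between the separate, relaxed molecules of the two sides at ωB97M-V/def2-TZVP//B3LYP-D3(BJ)/def2-SVP in the gas phase that comes to 33.2 kcal/mol. The blind forecast of 15.0 kcal/mol for the reaction energy in electronic energy between the separate, relaxed molecules of the two sides at ωB97M-V/def2-TZVP//B3LYP-D3(BJ)/def2-SVP in the gas phase came out 18.2 kcal/mol too low.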